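`CC(C)[N:3]=[N+:7]=[N-:9].C/[CH:2]=[CH:1]\OC(F)(F)F`

If we swap only the group on N3 of an azide and leave everything else alone, which quantity moves from member to member along with the barrier?

Let us put the isopropyl member on the board, `CC(C)[N:3]=[N+:7]=[N-:9].C/[CH:2]=[CH:1]\OC(F)(F)F>>CC(C)[N:3]1[N:7]=[N:9][C@@H:2](C)[C@H:1]1OC(F)(F)F`, and read it slowly. On the left stand two molecules, the azide `CC(C)[N:3]=[N+:7]=[N-:9]` and the alkene `C/[CH:2]=[CH:1]\OC(F)(F)F`. The azide is a chain of three nitrogens: N3 carries the isopropyl group, N7 is the central atom with the formal plus charge, and N9 is the terminal atom with the formal minus charge. The alkene has its double bond between C1 and C2. C1 carries the oxygen of the trifluoromethoxy group, and C2 carries a methyl group.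

On the right stands one molecule, with a ring of five atoms: N3, N7, N9, C2 and C1. Two bonds form in the same step: N3-C1 forms and N9-C2 forms. Reading the drawing further, N3-N7 drops to a single bond, and C1-C2 drops to a single bond. No atom leaves; everything on the left is still there on the right. At the transition state the reacting atoms form a ring of five atoms in every member of the series.

Now, what differs? The alkene stays the same throughout. The azide changes, and we write the other three down beside the first: `COC[N:3]=[N+:7]=[N-:9]` for the methoxymethyl member, `CC[N:3]=[N+:7]=[N-:9]` for the ethyl member and `C=CC[N:3]=[N+:7]=[N-:9]` for the allyl member. In each of them the group is joined to N3 through a carbon atom. N3 is the atom that takes up the bond to C1. The change therefore sits right beside one of the two new bonds, and at the other end of the azide chain from N9.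

We can sort the groups in two ways from the drawings alone. In the isopropyl member the carbon on N3 carries two methyl groups, and it is branched. In the other three that carbon is a methylene, carrying one further group: a methoxy group, a methyl group or a vinyl group. Alternatively we look at what lies beyond that carbon. The isopropyl and ethyl members hold only saturated carbon, the methoxymethyl member holds an oxygen, and the allyl member holds a carbon-carbon double bond. Does the branched member stand apart from the three methylene members? Do the two saturated members land side by side?

We need energies for that, and one convention covers them: energies are given in electronic energy at ωB97M-V/def2-TZVP//B3LYP-D3(BJ)/def2-SVP in the gas phase and a barrier is counted from the separated molecules, unless something else is named. How high is the climb for each member? In the calculation, in rising order of the barrier in electronic energy above the separated molecules at ωB97M-V/def2-TZVP//B3LYP-D3(BJ)/def2-SVP in the gas phase: the ethyl member, 20.5 kcal/mol, and the isopropyl member, 20.7 kcal/mol, and the methoxymethyl member, 20.8 kcal/mol, and the allyl member, 20.9 kcal/mol, about the same. Across the four we have a range of 0.4 kcal/mol between the lowest and the highest value of the barrier in electronic energy above the separated molecules at ωB97M-V/def2-TZVP//B3LYP-D3(BJ)/def2-SVP in the gas phase in the series.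

With the barriers on the board, we take one other quantity at a time. The reaction energy comes next: what does each member give on going from its two molecules to its ring? For the branched member the calculation finds a reaction energy for the isopropyl member of -35.2 kcal/mol in electronic energy between the separate, relaxed molecules of the two sides at ωB97M-V/def2-TZVP//B3LYP-D3(BJ)/def2-SVP in the gas phase. Turning to the group with the oxygen, we arrive at a reaction energy for the methoxymethyl member of -36.1 kcal/mol in electronic energy between the separate, relaxed molecules of the two sides at ωB97M-V/def2-TZVP//B3LYP-D3(BJ)/def2-SVP in the gas phase. The ethyl case comes out with a reaction energy for the ethyl member of -36.4 kcal/mol in electronic energy between the separate, relaxed molecules of the two sides at ωB97M-V/def2-TZVP//B3LYP-D3(BJ)/def2-SVP in the gas phase. The allyl case, in turn, has a reaction energy for the allyl member of -35.6 kcal/mol in electronic energy between the separate, relaxed molecules of the two sides at ωB97M-V/def2-TZVP//B3LYP-D3(BJ)/def2-SVP in the gas phase.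

Now we step up to the saddle point and look at the two new bonds, member by member. How long is each of them there? N3-C1 at the transition state of the isopropyl member, 2.15 Å, is longer than N9-C2, 2.10 Å, and N3-C1 at the transition state of the methoxymethyl member, 2.17 Å, is longer than N9-C2, 2.06 Å. In the remaining pair, N3-C1 at the transition state of the ethyl member, 2.16 Å, is longer than N9-C2, 2.11 Å, and N3-C1 at the transition state of the allyl member, 2.18 Å, is longer than N9-C2, 2.09 Å.

Lengths are one measure of the new bonds, and bonding gives us another, with one convention of its own: bond orders are Wiberg bond orders in the IAO basis and charges are IAO charges, at B3LYP-D3(BJ)/def2-SVP. Where on the path do we stand? The transition state is early in all four members. How far has each new bond come in each member? Take the isopropyl member: N3-C1 stands at 31% of its change in bond order at the transition state of the isopropyl member, and N9-C2 stands at 38% of its change in bond order. For the methoxymethyl member, N3-C1 stands at 31% of its change in bond order at the transition state of the methoxymethyl member, and N9-C2 stands at 40% of its change in bond order. With the ethyl group on N3, N3-C1 stands at 31% of its change in bond order at the transition state of the ethyl member, and N9-C2 stands at 38% of its change in bond order. And with the allyl group on N3, N3-C1 stands at 30% of its change in bond order at the transition state of the allyl member, and N9-C2 stands at 39% of its change in bond order.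

Charges come next, and here the members are the contrast. C1 is the atom that bears the trifluoromethoxy group, and at that atom the calculation has 0.05 e on C1 at the transition state of the isopropyl member and 0.07 e on C1 at the transition state of the methoxymethyl member. The other two members carry 0.05 e on C1 at the transition state of the ethyl member and 0.06 e on C1 at the transition state of the allyl member. We end where we began, at the atom that holds the group we have been changing. What charge does N3 carry in each member? In rising order of the charge on N3 at the transition state: the methoxymethyl member, -0.25 e; the allyl member, -0.22 e, and the ethyl member, -0.21 e, and the isopropyl member, -0.21 e, about the same.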